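For the step `CC(=O)[N-:3]/[N+:5](C)=[N:6]/C.C/[CH:1]=[CH:9]/OC(F)(F)F>>CC(=O)[N:3]1[N:5](C)[N:6](C)[C@@H:9](OC(F)(F)F)[C@@H:1]1C`, how high is the barrier, how long are the two forming bonds at the transition state, and how far along is that transition state?

The forecaster could see the structures, the bonds that change, the level and the medium; it could see no number of the calculation. As drawn, from left to right, this step is a 1,3-dipolar cycloaddition of an azimine to an alkene. Partner A is `C/[N:6]=[N+:5](\C)[N-:3]C(C)=O`, which bears N3, N5 and N6, and partner B is `C/[CH:1]=[CH:9]/OC(F)(F)F`, which bears C1 and C9. In partner A, N3 carries the acetyl group and the negative charge, N5 is the central nitrogen with a methyl group and the positive charge, and N6 carries the other methyl group. In partner B, C9 carries the trifluoromethoxy group and C1 carries a methyl group. The two new bonds are N6-C9 and N3-C1, while C9-C1 and N6-N5 each drop to a single bond. The drawn product has a five-membered ring of three nitrogens and two carbons.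

The forecaster reasoned that the fluorines would weaken the donation from the oxygen. It expected an alkene close to an unactivated one, with C1 slightly the more electron-rich carbon. The forecaster argued that the acetyl group would spread the negative charge on N3 and damp the nucleophilicity of the dipole. The forecaster judged neither partner strongly activated, and it derived its barrier from that. The forecaster expected N3 to engage C1 as the leading interaction, so N3-C1 should be somewhat shorter than N6-C9. It thought the electron-poor oxygen on C9 would hold N6-C9 back a little. The forecaster concluded that the transition state would be central.

Energies come next, and energies are given in electronic energy at ωB97M-V/def2-TZVP//B3LYP-D3(BJ)/def2-SVP in the gas phase, unless something else is named, and a barrier is counted from the separated molecules. Over the whole step the calculation has a reaction energy in electronic energy between the separate, relaxed molecules of the two sides at ωB97M-V/def2-TZVP//B3LYP-D3(BJ)/def2-SVP in the gas phase that comes to -47.8 kcal/mol. For the orbitals of the pair, the gap from the HOMO of partner A to the LUMO of partner B at B3LYP-D3(BJ)/def2-SVP, 6.5 eV, is larger than the gap from the HOMO of partner B to the LUMO of partner A at B3LYP-D3(BJ)/def2-SVP, 5.0 eV. Both partners have to bend into the shape of the transition state before the new bonds can pay for it. The 9.9 kcal/mol of electronic energy to distort partner A, the 13.2 kcal/mol of electronic energy to distort partner B and the electronic interaction energy of -18.4 kcal/mol between them add up to the barrier of 4.7 kcal/mol in electronic energy above the separated molecules at B3LYP-D3(BJ)/def2-SVP in the gas phase. The barrier that the question asks for is a barrier of 12.1 kcal/mol in electronic energy above the separated molecules at ωB97M-V/def2-TZVP//B3LYP-D3(BJ)/def2-SVP in the gas phase. The blind forecast of 17.5 kcal/mol for the barrier in electronic energy above the separated molecules at ωB97M-V/def2-TZVP//B3LYP-D3(BJ)/def2-SVP in the gas phase was 5.4 kcal/mol too high.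

The saddle point itself has a single imaginary frequency of 385i cm-1. Its optimised structure shows N6-C9 measuring 2.09 Å at the transition state. The forecast of 2.32 Å for N6-C9 was 0.23 Å too long. The second forming bond appears in the same structure, with N3-C1 measuring 2.08 Å. The forecast of 2.18 Å for N3-C1 was 0.10 Å too long, which counts as a hit. In the imaginary mode, N6-C9 makes up 61% of the stretching of the two forming bonds in the imaginary mode.

How far along is the transition state? Charges are IAO charges and bond orders are Wiberg bond orders in the IAO basis, at B3LYP-D3(BJ)/def2-SVP. Across the pair, partner A has taken up 0.04 e of charge at the transition state. For the forming bonds, the bond order of N6-C9 at the transition state, 0.40, and that of N3-C1, 0.39, are about the same. Two further bonds stand at a bond order of 1.32 for N6-N5 at the transition state and a bond order of 1.41 for C9-C1. Bond by bond, N6-C9 has covered 36% of the way to its product bond order, and N3-C1 has covered 40% of the way to its product bond order. The two forming bonds have made 38% of their change in bond order on average. The blind forecast that the transition state would be central does not hold: the transition state is early.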